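`COc1cccc([S@@:3](=O)[O:9][CH2:1][CH:6]=[CH2:7])c1>>COc1cccc([S:3](=O)([CH2:7][CH:6]=[CH2:1])=[O:9])c1`

`COC(=O)c1ccc([S@@:3](=O)[O:9][CH2:1][CH:6]=[CH2:7])cc1>>COC(=O)c1ccc([S:3](=O)([CH2:7][CH:6]=[CH2:1])=[O:9])cc1`

One class holds both reactions shown: taken from left to right as drawn, either one is a [2,3] rearrangement of an allyl sulfinate to an allyl sulfone.

The single change between the two structures is the substituent on the aryl ring bound to S3: a methoxy group in the 3-methoxyphenyl member, a methyl ester group in the 4-(methoxycarbonyl)phenyl member. Left-hand side of each reaction: an allyl sulfinate. S3 carries the aryl ring, a doubly bonded oxygen and O9. O9 carries the allyl chain, with C1 as its methylene carbon, C6 as the middle carbon and C7 as the terminal alkene carbon. Right-hand side: an allyl sulfone. Here S3 carries the aryl ring, two doubly bonded oxygens and the allyl chain, now attached through C7, with C1 as the terminal alkene carbon.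

Same bond changes in both members. C7-S3 is the new bond; C1-O9 is lost. O9-S3 rises to a double bond, C6-C1 rises to a double bond, and C7-C6 drops to a single bond.

Where the change sits: on both sides the ring is bonded directly to S3, and the substituent stands further off, on the ring. In the 3-methoxyphenyl member, one ring carbon separates the carbon bearing the methoxy group from the carbon bound to S3. In the 4-(methoxycarbonyl)phenyl member, the ester group stands on the ring carbon opposite the one bound to S3.

A reaction energy is, for both members, the difference between the reactant and the product, each at its lowest located minimum, left-hand side subtracted from right-hand side; which member has the lower, that is the more negative, reaction energy is said only for differences above 1.0 kcal/mol; structures are not part of the comparison: reactants and products are those optimised at B3LYP-D3(BJ)/def2-SVP for both levels; what is compared throughout is the electronic reaction energy in the gas phase.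

At B3LYP-D3(BJ)/def2-SVP, 1.4 kcal/mol is computed as the reaction energy of the 3-methoxyphenyl member, 2.5 kcal/mol as that of the 4-(methoxycarbonyl)phenyl member: the 3-methoxyphenyl member is lower in reaction energy by 1.1 kcal/mol.

The 3-methoxyphenyl member has a reaction energy of -12.3 kcal/mol at B3LYP-D3(BJ)/def2-TZVP, the 4-(methoxycarbonyl)phenyl member one of -11.5 kcal/mol; the two differ by 0.8 kcal/mol: too close to call.

The 4-(methoxycarbonyl)phenyl member's reaction energy less the 3-methoxyphenyl member's equals the energy of an exchange on paper, in which the 4-(methoxycarbonyl)phenyl member's reaction runs forwards and the 3-methoxyphenyl member's backwards.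

On going from B3LYP-D3(BJ)/def2-SVP to B3LYP-D3(BJ)/def2-TZVP the reaction energy of the 3-methoxyphenyl member shifts by -13.7 kcal/mol, the one of the 4-(methoxycarbonyl)phenyl member by -14.0 kcal/mol; that takes the difference from +1.1 kcal/mol to +0.8 kcal/mol: a change of 0.3 kcal/mol.

For 97 pairs from 65 reactions of the class, the median sizes are 14.0 kcal/mol for the shift of a reaction energy and 0.4 kcal/mol for the change of a difference; in eight pairs out of ten the change stays at 0.8 kcal/mol or less; a lower member is named at B3LYP-D3(BJ)/def2-SVP in 62 pairs; at B3LYP-D3(BJ)/def2-TZVP that member stays lower in 54, gives way in none, and the call is too close in 8; that count includes this pair.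

Looking ahead to the next pair of this class, the difference at B3LYP-D3(BJ)/def2-SVP serves as the estimate at B3LYP-D3(BJ)/def2-TZVP, to within 0.8 kcal/mol eight times out of ten; in 54 of the 62 ranked pairs the lower member stays the same; one reaction energy alone shifts by 14.0 kcal/mol in the median, at least double the 0.4 kcal/mol of a difference; the counts compare one setting with the other and give no verdict on either level.

For this pair the rule is off by 0.3 kcal/mol, a miss within the 0.8 kcal/mol that covers eight pairs in ten; and a ranking is possible at B3LYP-D3(BJ)/def2-SVP (the 3-methoxyphenyl member lower) but not at B3LYP-D3(BJ)/def2-TZVP.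

How often such an estimate holds was counted on some computed cases of the class; for further cases it may hold less often.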